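What happens to the bonds when these three partners meet?

Let us start from the drawing: `O=C(C[OH:4])NN1CCOCC1.Cn1cc[n+:2]([C:3](C)=O)c1.CC(C)C(=O)[O-:6]>>C[C:3](=O)[O:4]CC(=O)NN1CCOCC1.CC(C)C(=O)[OH:6].Cn1cc[n:2]c1`. In the substrate, O4 carries H4 and sits on a methylene group, which stands next to a carbonyl group. In the acetyl methylimidazolium, C3 is the acetyl carbon. It bears a methyl group and a carbonyl oxygen, and it is bonded to N2 of the positively charged ring. In the isobutyrate, O6 is a carboxylate oxygen and carries the formal negative charge.

Comparing the two sides, O4-C3 forms and H4-O6 forms, while C3-N2 breaks and O4-H4 breaks. The change drawn is an acyl transfer from an acyl imidazolium ion to an alcohol, with a carboxylate taking the proton.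

Now, what would one expect from these structures alone? The forecaster was shown the drawings, the bonds that change, the method and what was asked, but no number. From the structures one would expect the acetyl group on the cationic ring to be an exceptionally strong acylating agent. The forecaster argued that C3-N2 should be long and weak because the ring nitrogen lone pair would be tied up in the cation. The forecaster reasoned that the neutral methylimidazole should be a very good leaving group. The forecaster pictured the reactant as a tightly bound ion pair. It reasoned that some of that electrostatic stabilisation must be lost on reorganising. The forecaster concluded that these opposing factors would set the barrier. The forecaster reasoned that a strongly downhill step should show only moderate stretching of C3-N2 at the saddle. The forecaster expected O4-C3 to lie well above a normal single bond there, around a loose and nearly tetrahedral carbon.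

So let us look at the geometries. In the reactant the computation yields C3-N2 measuring 1.44 Å at the reactant end and an O4-H4 distance of 0.99 Å at the start of the path. The saddle point shows 2.03 Å for O4-C3 and 1.13 Å for H4-O6 and 1.50 Å for C3-N2 and 1.29 Å for O4-H4. The forecast of 1.80 Å for O4-C3 is 0.23 Å shorter than the calculated value. On the leaving side, the forecast of 1.72 Å for C3-N2 is 0.22 Å longer than the calculated value.

How do the bonds look in terms of bond order? GFN2-xTB provided the bond orders, of Wiberg's kind. On the forming side stand a bond order of 0.28 for O4-C3 at the transition state and a bond order of 0.53 for H4-O6. On the breaking side stand a bond order of 0.85 for C3-N2 and a bond order of 0.30 for O4-H4.

Only now do we need energies. Barriers count from the starting minimum, in gas-phase electronic energy; at the start of the path the molecules form a single complex. The neural network potential OrbMol v2 gave both energies and geometries. The potential stands in for ωB97M-V/def2-TZVPD. Electronic energies were corrected by a small network trained on similar steps at the potential's target DFT level.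

How high is the climb, then? For this step the computation yields a barrier of 9.7 kcal/mol. As for the height, the blind forecast of 12.0 kcal/mol for the barrier lies 2.3 kcal/mol over the calculated value. The start is one located arrangement of the partners, in one conformer, which need not be the lowest.

And where does the step finish? The product side carries a -16.6 kcal/mol reaction energy, between the two end minima, where the products remain together as one complex. Electronic energies include no zero-point energy, and a hydrogen moves in this step. Not drawn is a hydrogen bond at the start, from a hydrogen on nitrogen of the substrate that stays on its atom to O6. The path ends with the imidazole off the carbon, and a shallow adduct in between cannot be ruled out at the reference level.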